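Four bonds change in `N#CC[C@H:8]1[CH:2]=[N:3][CH2:5]1>>N#CC/[CH:8]=[CH:2]/[N:3]=[CH2:5]`: C8-C5 breaks, C8-C2 rises to a double bond, N3-C5 rises to a double bond, and C2-N3 drops to a single bond. The step drawn here, read from left to right, is a four-electron ring opening of a 1-azetine. The reactant is a four-membered ring with one double bond and a cyanomethyl side chain. That side chain stands on C8, a ring carbon bonded to C2 and to the methylene carbon C5. C5 is bonded to N3 as well, so breaking C8-C5 opens the ring and leaves C5 as a methylene end on N3. Read along the open chain of the product, the atoms run C8, C2, N3, C5, with double bonds at both ends and a single bond in the middle. Each bond that gains order joins two atoms already bonded in the reactant. The stereocentre at C8 disappears, and the cyano group stays as drawn.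

How high is the saddle point between these two structures? From which point is that height counted? What happens to the number when the level of theory changes? And where does the step end in energy?

For the numbers that come now, unless something else is named, an energy here is an electronic energy at ωB97M-V/def2-TZVP on geometries from B3LYP-D3(BJ)/def2-SVP in the gas phase, and a barrier is counted from the reactant at its lowest located minimum. On this convention, the ring opening has a barrier of 36.4 kcal/mol in electronic energy above the reactant at its lowest located minimum at ωB97M-V/def2-TZVP//B3LYP-D3(BJ)/def2-SVP in the gas phase. The path itself offers a second starting point, and for it the calculation has a barrier of 36.4 kcal/mol in electronic energy above the minimum at the reactant end of the path at ωB97M-V/def2-TZVP//B3LYP-D3(BJ)/def2-SVP in the gas phase.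

Next comes the level of theory, with the structures held fixed. On the geometries optimised at B3LYP-D3(BJ)/def2-SVP, the saddle point's and those of the minima on both sides, the barrier in electronic energy above the reactant at its lowest located minimum in the gas phase comes to 33.3 kcal/mol at B3LYP-D3(BJ)/def2-SVP, 32.0 kcal/mol at B3LYP-D3(BJ)/def2-TZVP, 36.3 kcal/mol at PBE0-D3(BJ)/def2-SVP, 37.2 kcal/mol at ωB97X-D/def2-TZVP and 36.4 kcal/mol at ωB97M-V/def2-TZVP. Each of these levels can also be set against the one that produced the geometries. One shift stays within the same functional: going from B3LYP-D3(BJ)/def2-SVP to B3LYP-D3(BJ)/def2-TZVP//B3LYP-D3(BJ)/def2-SVP, in electronic energy in the gas phase, lowers the barrier, counted from the reactant at its lowest located minimum, by 1.3 kcal/mol. Another changes the functional on the same basis: going from B3LYP-D3(BJ)/def2-SVP to PBE0-D3(BJ)/def2-SVP//B3LYP-D3(BJ)/def2-SVP, in electronic energy in the gas phase, raises the barrier, counted from the reactant at its lowest located minimum, by 2.9 kcal/mol. A third changes both: going from B3LYP-D3(BJ)/def2-SVP to ωB97X-D/def2-TZVP//B3LYP-D3(BJ)/def2-SVP, in electronic energy in the gas phase, raises the barrier, counted from the reactant at its lowest located minimum, by 3.9 kcal/mol.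

The open chain remains as the end of the step. The opening shows a reaction energy in electronic energy between the minima at the two ends of the path at B3LYP-D3(BJ)/def2-SVP in the gas phase that comes to -6.7 kcal/mol. The path ends with a reaction energy in electronic energy between the minima at the two ends of the path at ωB97M-V/def2-TZVP//B3LYP-D3(BJ)/def2-SVP in the gas phase that comes to -2.4 kcal/mol.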